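Which bonds differ between the two sides of the step below, and what sits at the atoms that react?

The reactant `C[C@@H:6]1[CH:7]=[C:1](Oc2ccccc2)[CH2:3][N:5]=[N:9]1` has a methyl group and one hydrogen on C6, two hydrogens on C3, and a phenoxy group on C1, the ring carbon next to C3. The product side holds `C/[CH:6]=[CH:7]/[C:1](Oc1ccccc1)=[CH2:3]` and `[N:5]#[N:9]`.

The step drawn here, read from left to right, is a retro-Diels-Alder loss of dinitrogen from a 3,6-dihydropyridazine to a diene.

The reactant is a six-membered ring of four carbon atoms and two nitrogen atoms, in which N5 and N9 are adjacent and joined by a double bond. Two bonds break: C6-N9 and C3-N5. No new pair of atoms becomes bonded on the product side. With both of those bonds gone, C6, C7, C1 and C3 form an open four-carbon chain, and N5 and N9 make up a separate molecule of dinitrogen, in which N5-N9 rises to a triple bond. C6-C7 rises to a double bond, drawn trans, and the stereocentre at C6 is gone. C1-C3 rises to a double bond as well, with C3 as a methylene end. C7-C1, drawn double in the reactant, drops to a single bond, and it links the two new double bonds of the diene.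

Energies, geometries and harmonic frequencies alike come from B3LYP-D3(BJ)/def2-SVP, gas phase; each reaction energy is the difference between the separate, relaxed molecules of the two sides: what the product side has, less what the reactant side has; the class is one in which one molecule becomes two. The electronic reaction energy of this step, -33.6 kcal/mol, becomes -37.6 kcal/mol with zero-point energy: the correction amounts to -4.0 kcal/mol. Every vibration keeps some energy even at absolute zero, its zero-point energy; where one molecule splits, some of its vibrations turn into translation and rotation of the two parts, which takes from the product side's zero-point energy. Whatever the class, over 8,144 computed steps in which one molecule becomes two, the largest with 24 non-hydrogen atoms, the correction has a median of -3.8 kcal/mol, and four in five lie between -5.0 kcal/mol and -2.4 kcal/mol; where no class is known, take 3.8 kcal/mol off the electronic reaction energy and keep a margin of 1.4 kcal/mol. The 345 steps counted for this class have their median correction at -4.0 kcal/mol, and four in five of the corrections lie between -4.3 kcal/mol and -3.7 kcal/mol; this step lies inside that range. To estimate the reaction energy with zero-point energy of a further step of this class, take 4.0 kcal/mol off its electronic reaction energy and allow 0.3 kcal/mol, that range's farthest reach from its median; what the margin covers is the correction's spread, not the error of a reaction energy. For this step the count of molecules alone leads to -37.4 kcal/mol, the calculation to -37.6 kcal/mol: a gap of 0.2 kcal/mol, inside the count's margin of 1.4 kcal/mol. The class's rule on this step: -33.6 kcal/mol less 4.0 kcal/mol gives -37.6 kcal/mol, which is the computed value to the tenth; the nearer estimate is the class's.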